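`C/[CH:4]=[CH:8]/[CH:1]=[CH:9]/C#N.C[C:7]#[C:5]C#N>>C[C@H:4]1[CH:8]=[CH:1][C@@H:9](C#N)[C:7](C)=[C:5]1C#N`

`CO/[CH:9]=[CH:1]/[CH:8]=[CH:4]/C.C[C:7]#[C:5]C#N>>CO[C@@H:9]1[CH:1]=[CH:8][C@H:4](C)[C:5](C#N)=[C:7]1C`

Read from left to right, both reactions drawn here are of one class: each is a Diels-Alder reaction with an alkyne as the dienophile.

The same alkyne serves in the cyano member and the methoxy member: C5 and C7 are joined by a triple bond, with a cyano group on C5 and a methyl group on C7. The diene in each member has the carbon chain C4, C8, C1, C9, with double bonds at C4-C8 and C1-C9 and a methyl group on C4. In each reaction two bonds form, C4-C5 and C9-C7, and no bond breaks. In the same step C4-C8 drops to a single bond, C1-C9 drops to a single bond, C8-C1 rises to a double bond, and the triple bond C5-C7 becomes a double bond. The one group that changes sits on C9: the cyano member has a cyano group there, attached through carbon, and the methoxy member has a methoxy group, attached through oxygen. C9 is a reacting atom, the diene end that gains the new bond C9-C7. Each product is a six-membered ring of C4, C8, C1, C9, C7 and C5, with double bonds at C8-C1 and C5-C7. Its ring carries methyl on C4, cyano on C5, methyl on C7, and the member's own group on C9.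

The level and the medium stay the same throughout: B3LYP-D3(BJ)/def2-SVP, in the gas phase; both kinds of energy rest on the geometries computed at B3LYP-D3(BJ)/def2-SVP, and the harmonic frequencies are computed there too; either member's barrier starts from the separated molecules; at 1.0 kcal/mol or less a gap counts as too close to call; a free energy here means 298.15 K and an ideal gas at 1 atm for every molecule; at the saddle point the two molecules move as one: of two molecules' translation and rotation only one molecule's is left, and the free energy counts that loss where the electronic energy does not.

In electronic energy the barrier is 17.5 kcal/mol for the cyano member and 15.8 kcal/mol for the methoxy member: the two lie 1.7 kcal/mol apart, and the methoxy member has the lower barrier.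

In free energy one finds a barrier of 31.1 kcal/mol for the cyano member and of 29.5 kcal/mol for the methoxy member; the methoxy member's is the lower by 1.6 kcal/mol.

Between electronic energy and free energy the two barriers move by +13.6 kcal/mol (the cyano member) and +13.7 kcal/mol (the methoxy member): the gap (the methoxy member's barrier less the cyano member's) goes from -1.7 kcal/mol to -1.6 kcal/mol and so moves by 0.1 kcal/mol.

For the 97 pairs counted in this class, which 133 reactions make up, by size, the median move is 12.4 kcal/mol for a barrier and 0.3 kcal/mol for a gap, and eight gaps of ten move by 0.7 kcal/mol or less; of the 62 pairs whose gap is called in electronic energy, the order in free energy is the same in 57, the reverse in none and too close to call in 5; this pair is one of those counted.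

As for a further pair of this class, carry the gap over from electronic energy to free energy unchanged and allow 0.7 kcal/mol, which covers eight cases of ten; a barrier by itself moves by 12.4 kcal/mol in the median, at least twice as far as a gap (0.3 kcal/mol); these numbers are on the change of the kind of energy alone, not on how true the harmonic treatment is.

Worked on this pair: a move of 0.1 kcal/mol, within the allowance of 0.7 kcal/mol; the order of the two holds, with the methoxy member the lower in electronic energy as in free energy.

How often such an estimate holds was counted on some computed cases of the class; for further cases it may hold less often.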